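`COC(=O)[C:9]1=[C:7](C)[CH2:2][S@:6](=O)[O:3][CH2:1]1>>COC(=O)[C:9]([C:7](C)=[CH2:2])=[CH2:1].O=[S:6]=[O:3]`

`C[C:7]1=[C:9](c2ccco2)[CH2:1][O:3][S@@:6](=O)[CH2:2]1>>C[C:7]([C:9](c1ccco1)=[CH2:1])=[CH2:2].O=[S:6]=[O:3]`

As drawn, from left to right, either reaction is a retro-hetero-Diels-Alder loss of sulfur dioxide from a sultine to a diene.

The one change between the two structures is the group on C9: the methoxycarbonyl member carries an ester group there, and the 2-furyl member carries a furan ring, bonded through the ring carbon next to its oxygen. Everything else is shared. Each starting material is a six-membered ring made up of C1, O3, S6, C2, C7 and C9, with a double bond between C7 and C9. S6 also holds a doubly bonded oxygen outside the ring, and C7 carries a methyl group. Two ring bonds break, C2-S6 and C1-O3, and no bond forms between atoms that were apart. Along the carbon chain, C2-C7 rises to a double bond, C9-C1 rises to a double bond, and C7-C9 drops to a single bond. O3-S6 gains double-bond character. The changed group stays on C9, which keeps the same three neighbours and stands directly next to C1, one of the two carbons that give up a ring bond. The products are sulfur dioxide, holding S6 and O3, and a diene in which C1 and C2 are the methylene ends, C7 bears the methyl group and C9 bears the changed group.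

The energies at both levels rest on the geometries optimised at B3LYP-D3(BJ)/def2-SVP; two barriers that lie 1.0 kcal/mol or less apart count as too close to call; electronic energy and the gas phase apply to every barrier here; either member's barrier starts from the reactant at its lowest located minimum. The members are compared by their exo transition states, and the endo ones are left out.

At B3LYP/def2-SVP one finds a barrier of 19.5 kcal/mol for the methoxycarbonyl member and of 22.7 kcal/mol for the 2-furyl member; between the two lies a gap of 3.2 kcal/mol, the methoxycarbonyl member being the lower.

The methoxycarbonyl member comes to a barrier of 18.9 kcal/mol at B3LYP-D3(BJ)/def2-SVP, the 2-furyl member to one of 22.5 kcal/mol; the methoxycarbonyl member's is the lower by 3.6 kcal/mol.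

The barriers move by -0.6 kcal/mol for the methoxycarbonyl member and by -0.2 kcal/mol for the 2-furyl member between B3LYP/def2-SVP and B3LYP-D3(BJ)/def2-SVP: the gap (the 2-furyl member's barrier less the methoxycarbonyl member's) goes from +3.2 kcal/mol to +3.6 kcal/mol and so moves by 0.4 kcal/mol.

For the 306 pairs counted in this class, which 266 reactions make up, a gap moves by 0.2 kcal/mol in the median where a barrier moves by 0.6 kcal/mol (sizes alone), and by 0.7 kcal/mol or less in eight pairs of ten; of the 168 pairs with a called gap at B3LYP/def2-SVP the order is the same at B3LYP-D3(BJ)/def2-SVP for 145, the other way round for none and too close to call for 23; the class's count takes in this pair too.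

When a further pair of the class is taken up, the gap at B3LYP-D3(BJ)/def2-SVP is estimated as the gap at B3LYP/def2-SVP, plus or minus 0.7 kcal/mol in eight cases of ten; against a gap's 0.2 kcal/mol, a barrier's own median move is 0.6 kcal/mol: twice as much or more; these numbers are on the change of level alone, not on how true either level is.

The gap of this pair moves by 0.4 kcal/mol, which lies within the 0.7 kcal/mol that covers eight cases of ten; the methoxycarbonyl member has the lower barrier at B3LYP/def2-SVP and at B3LYP-D3(BJ)/def2-SVP alike: the order holds.

How often such an estimate holds was counted on some computed cases of the class; for further cases it may hold less often.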